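Student: If a paper quotes a barrier for this fragmentation, how much does that number depend on the level at which it was obtained?

Let us begin with the molecule itself, `C[CH2:9][C@@H:6](O)[CH2:7][CH:1]=[O:3]`. At one end stands an aldehyde, C1 with its oxygen O3. Next to C1 comes the methylene carbon C7, and C7 is joined to C6, the carbon that bears the hydroxyl group. On the other side of C6 sits C9, which carries a methyl group and the hydrogen H9. Now read the products, `C/[CH:9]=[CH:6]\O` and `[OH:3][CH:1]=[CH2:7]`. The chain has come apart between C6 and C7, so C6-C7 breaks. H9 has left its carbon and ended on the aldehyde oxygen: C9-H9 breaks and O3-H9 forms. In the fragment that keeps the hydroxyl group, C9-C6 rises to a double bond. In the other fragment, C7-C1 rises to a double bond, while C1-O3 drops to a single bond. Both fragments are enols. Count the atoms that take part: O3, C1, C7, C6, C9 and H9. At the saddle point these reacting atoms form a ring of six atoms.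

What do the drawn structures leave open? How high is the climb to that saddle point, and how much energy separates the two ends of the path? And what happens to these numbers when the level is exchanged while the geometries are kept?

A word on conventions comes next: the level is B3LYP-D3(BJ)/def2-SVP in the gas phase and the energies are given in electronic energy, unless something else is named; a barrier is counted from the minimum at the reactant end of the path. For the climb, the calculation gives a barrier of 49.6 kcal/mol in electronic energy above the minimum at the reactant end of the path at B3LYP-D3(BJ)/def2-SVP in the gas phase. For the two ends, it gives a reaction energy of 22.9 kcal/mol in electronic energy between the minima at the two ends of the path at B3LYP-D3(BJ)/def2-SVP in the gas phase.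

The saddle point and the minima on both sides were optimised there, and every further level is a single point on those structures. Take the closest relative in name to begin with. The calculation gives a barrier of 49.9 kcal/mol in electronic energy above the minimum at the reactant end of the path at B3LYP/def2-SVP//B3LYP-D3(BJ)/def2-SVP in the gas phase, and going from B3LYP-D3(BJ)/def2-SVP to B3LYP/def2-SVP//B3LYP-D3(BJ)/def2-SVP, in electronic energy in the gas phase, moves the barrier, counted from the minimum at the reactant end of the path, by 0.3 kcal/mol, which counts as about the same. Alongside it stands a reaction energy of 21.8 kcal/mol in electronic energy between the minima at the two ends of the path at B3LYP/def2-SVP//B3LYP-D3(BJ)/def2-SVP in the gas phase.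

Then comes a level that differs in both parts of its name. Here the calculation gives a barrier of 55.4 kcal/mol in electronic energy above the minimum at the reactant end of the path at M06-2X/def2-TZVP//B3LYP-D3(BJ)/def2-SVP in the gas phase, and going from B3LYP-D3(BJ)/def2-SVP to M06-2X/def2-TZVP//B3LYP-D3(BJ)/def2-SVP, in electronic energy in the gas phase, raises the barrier, counted from the minimum at the reactant end of the path, by 5.8 kcal/mol. Its companion value is a reaction energy of 21.8 kcal/mol in electronic energy between the minima at the two ends of the path at M06-2X/def2-TZVP//B3LYP-D3(BJ)/def2-SVP in the gas phase.

One level remains. It yields a barrier of 56.5 kcal/mol in electronic energy above the minimum at the reactant end of the path at ωB97M-V/def2-TZVP//B3LYP-D3(BJ)/def2-SVP in the gas phase, with a reaction energy of 24.0 kcal/mol in electronic energy between the minima at the two ends of the path at ωB97M-V/def2-TZVP//B3LYP-D3(BJ)/def2-SVP in the gas phase. As for the shift, going from B3LYP-D3(BJ)/def2-SVP to ωB97M-V/def2-TZVP//B3LYP-D3(BJ)/def2-SVP, in electronic energy in the gas phase, raises the barrier, counted from the minimum at the reactant end of the path, by 6.8 kcal/mol.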